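Which bonds have to be made and which broken in `C[c:7]1[n:11][cH:8][cH:1][n:10][n:3]1.CC/[CH:4]=[CH:9]/C=O>>CC[C@@H:4]1[C@H:1]2[CH:8]=[N:11][C@:7](C)([N:3]=[N:10]2)[C@H:9]1C=O`? Two have to be made, C7-C9 and C1-C4, and none has to break outright. Everything else is a change of bond order.

Take the six-membered ring of the triazine and walk round it. C7 carries the methyl group, then come N11, C8, C1, N10 and N3, and N3 is bonded back to C7. Where do C7 and C1 stand? Opposite each other, with two atoms on either path between them: N11 and C8 on one, N3 and N10 on the other.

Now the aldehyde. You see one carbon-carbon double bond, C9-C4, drawn trans; C9 carries the formyl group and C4 the ethyl group. Which end meets which ring atom? Read it off the product: C9 is bonded to C7, so the carbon with the formyl group stands next to the carbon with the methyl group, and C4 with its ethyl group is bonded to C1.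

What becomes of the remaining bonds? C9-C4 drops to a single bond. C7-N3, N10-C1, C7-N11 and C8-C1 drop to single bonds as well. N3-N10 rises to a double bond, and N11-C8 rises to a double bond. Both nitrogen atoms of N3-N10 stay in the product.

Now count the bridges. C7 and C1 are the bridgeheads, joined by three bridges of two atoms each: N11 and C8, N3 and N10, C9 and C4. You can check the hydrogens too: C1, C8, C9 and C4 each keep theirs. The product as drawn has four stereocentres, C4, C1, C7 and C9. All of this belongs to one step, and in its transition state the formyl group is s-trans to the reacting double bond C9-C4. How high is the barrier of this step?

Energies are electronic, at B3LYP-D3(BJ)/def2-SVP; the barrier is counted from the complex of the two partners; each number in a solvent rests on single points at the gas-phase geometries and is set against the gas phase; 0.5 kcal/mol or less counts as about the same. The calculation finds a barrier of 25.5 kcal/mol in the gas phase. In acetonitrile the conductor-like model lowers the barrier by 0.5 kcal/mol and SMD lowers it by 0.1 kcal/mol: both count as about the same as in the gas phase. In toluene the conductor-like model lowers the barrier by 0.3 kcal/mol and SMD raises it by 0.6 kcal/mol: the first counts as about the same as in the gas phase. Between the two solvents in the conductor-like model the barrier differs by 0.2 kcal/mol, which counts as about the same. Charges are IAO charges. The labelled atoms are C7, N11, C8, C1, N10 and N3 of the ring and C9 and C4 of the aldehyde chain, and at them C7-C9 and C1-C4 form while C9-C4 and the ring bonds C7-N3, N3-N10, N10-C1, C8-C1, N11-C8 and C7-N11 change order. Signs aside, the labelled atoms bear about as much charge at the transition state as at the reactant end of the path. Take 100 steps computed alike whose labelled atoms bear about as much charge, signs aside, at the transition state: acetonitrile in the conductor-like model lowers the barrier in 51 of them, leaves it about the same in 33 and raises it in 16; this step is among the 33 with about the same barrier; in SMD acetonitrile leaves this step's barrier about the same.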